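Look at the groups around the reacting atoms in `C[C:4](=[CH2:2])[O:7][CH2:8]/[CH:1]=[CH:6]/c1cc(F)cc(F)c1`. C4 bears a methyl group, and it is double-bonded to the methylene end C2. O7 links C4 to C8, a methylene carbon. C8 is joined to C1, and C1 is double-bonded to C6, which carries the aryl group, a phenyl ring with two fluorines.

Which bonds have to change? You can read that off the reaction as drawn: `C[C:4](=[CH2:2])[O:7][CH2:8]/[CH:1]=[CH:6]/c1cc(F)cc(F)c1>>C[C:4]([CH2:2][C@@H:6](c1cc(F)cc(F)c1)[CH:1]=[CH2:8])=[O:7]`. C2-C6 forms and O7-C8 breaks. C4-O7 rises to a double bond and C2-C4 drops to a single bond, while C8-C1 rises to a double bond and C1-C6 drops to a single bond. The product has a carbonyl at C4, and C6 now bears both the aryl group and a vinyl group.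

So where is the fork? Both paths make and break the same bonds and reach the same product, `C=C[C@@H](CC(C)=O)c1cc(F)cc(F)c1`. What you have to tell apart is their names. In both, the reacting atoms form a ring of six atoms, and the paths are called chair and boat after the form of cyclohexane that these atoms roughly take at the saddle point.

From the structures alone, what would you expect? The forecaster reasoned that overlap across the forming and breaking bonds would be best in the chair. It thought that the boat would force the ends of the array into eclipsing. The forecaster argued that the aryl group on C6 would be pushed toward the enol ether part. The forecaster expected that the chair path would have the lower barrier, and it guessed a figure for the gap.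

Now for the energies: here the level is ωB97M-V/def2-TZVP//B3LYP-D3(BJ)/def2-SVP in the gas phase, energies are told in electronic energy and a barrier is measured from the reactant at its lowest located minimum, save where something else is named. The blind forecast that the chair path would have the lower barrier holds: the barrier in electronic energy above the reactant at its lowest located minimum at ωB97M-V/def2-TZVP//B3LYP-D3(BJ)/def2-SVP in the gas phase on the chair path, 33.0 kcal/mol, is lower than that on the boat path, 35.9 kcal/mol. Concerning the size of the gap, the blind forecast of 6.0 kcal/mol for the gap by which the chair path would lie below the other, both barriers taken in electronic energy above the reactant at its lowest located minimum at ωB97M-V/def2-TZVP//B3LYP-D3(BJ)/def2-SVP in the gas phase, came out 3.1 kcal/mol too large. The chair path is favoured over the boat path, of the paths computed. In the calculation, the barrier in electronic energy above the reactant at its lowest located minimum at ωB97M-V/def2-TZVP//B3LYP-D3(BJ)/def2-SVP in the gas phase of the chair path lies 2.9 kcal/mol below that of the boat path.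

Where do the two paths end up? The reaction energy in electronic energy between the reactant and the product, each at its lowest located minimum at ωB97M-V/def2-TZVP//B3LYP-D3(BJ)/def2-SVP in the gas phase on the boat path, -17.2 kcal/mol, and that on the chair path, -17.2 kcal/mol, are about the same.

Now walk to the saddle points. How long is each changing bond there? For the forming bond, C2-C6 at the boat transition state, 2.44 Å, is longer than that bond at the chair transition state, 2.36 Å. For the breaking bond, O7-C8 at the chair transition state, 1.96 Å, is shorter than that bond at the boat transition state, 2.00 Å.

How far has each bond come? Here the bond orders are of Wiberg's kind, in the IAO basis, at B3LYP-D3(BJ)/def2-SVP. At the chair transition state, C2-C6 is less advanced than O7-C8, and O7-C8 is further along than C2-C6 at the boat transition state. The two paths are about the same in the share of its change in bond order that C2-C6 has made and the share of its change in bond order that O7-C8 has made, all at the transition state. Along the path, the transition state is central in both paths.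

You can set a second pair of barriers beside these: the barrier in electronic energy above the reactant at its lowest located minimum at B3LYP-D3(BJ)/def2-SVP in the gas phase on the chair path, 27.8 kcal/mol, is lower than that on the boat path, 29.8 kcal/mol.

Does the C2-C6 distance at the transition state go along with the barrier here?

In this pair the lower barrier in electronic energy above the reactant at its lowest located minimum at ωB97M-V/def2-TZVP//B3LYP-D3(BJ)/def2-SVP in the gas phase goes with the shorter C2-C6 distance at the transition state.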